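`N#CC[C@@H:2]1[CH:3]=[CH:4][CH2:6][O:9][C:8]1=O`

Notes on this lactone, beginning with what sits on the reacting atoms. C2 carries one hydrogen and the cyanomethyl group, is bonded to the ester carbon C8, and is the stereocentre of the ring. C3 and C4 are the two alkene carbons of the ring, with C3 joined directly to C2. C6 is a methylene carbon between C4 and the ring oxygen O9. C8 has its carbonyl oxygen outside the ring and O9 inside it. So the ring runs C2, C3, C4, C6, O9, C8 and back to C2: six atoms, with the ester group built into it. The cyano group stands at the end of the side chain on C2, and its atoms carry no label.

The reaction as drawn: `N#CC[C@@H:2]1[CH:3]=[CH:4][CH2:6][O:9][C:8]1=O>>N#CC/[CH:2]=[CH:3]/[CH:4]=[CH2:6].O=[C:8]=[O:9]`.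

Read the two sides against each other. One molecule goes in and two come out: an open chain with C2, C3, C4 and C6 in a row, and carbon dioxide made of C8, O9 and the carbonyl oxygen. Two ring bonds must break for that: C2-C8 breaks and C6-O9 breaks. Going round the ring, C2-C3 rises to a double bond, C3-C4 drops to a single bond, C4-C6 rises to a double bond and O9-C8 rises to a double bond. C2 is no stereocentre on the right: it is an alkene carbon with one hydrogen and the cyanomethyl group, and its double bond to C3 is drawn trans. C6 ends as the methylene end of the diene, at the opposite end of the chain from the cyanomethyl group.

How high is the barrier to this fragmentation?

Each number in a solvent rests on single points at the gas-phase geometries, in electronic energy at B3LYP-D3(BJ)/def2-SVP, and is set against the gas phase; the barrier is counted from the minimum at the reactant end of the path; up to 0.5 kcal/mol counts as about the same. The calculation finds a barrier of 38.8 kcal/mol in the gas phase for this loss of carbon dioxide. The saddle point lies between the lactone on one side and the diene with carbon dioxide on the other. For acetonitrile, the conductor-like model lowers the barrier by 2.2 kcal/mol; SMD lowers it by 1.8 kcal/mol. For toluene, the conductor-like model lowers the barrier by 1.2 kcal/mol; SMD lowers it by 0.8 kcal/mol. Acetonitrile leaves the barrier 1.0 kcal/mol below where toluene leaves it, both in the conductor-like model. The bond from C8 to the carbonyl oxygen is drawn double on both sides. Charges are IAO charges. The labelled atoms are the ring atoms C2, C3, C4, C6, O9 and C8 as drawn, and the bonds that change at them are C2-C8 and C6-O9, which break, C2-C3, C4-C6 and O9-C8, which rise to double bonds, and C3-C4, which drops to a single bond. The labelled atoms bear about as much charge, whatever its sign, at the transition state as at the reactant end of the path. Take 100 steps computed alike whose labelled atoms bear about as much charge, signs aside, at the transition state: acetonitrile in the conductor-like model lowers the barrier in 51 of them, leaves it about the same in 33 and raises it in 16; this step is among the 51 with the lower barrier; in SMD acetonitrile lowers this step's barrier.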